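`CC(=O)N(C)[C:4]1=[CH:5][CH2:1][O:7][S@:6](=O)[CH2:3]1`

C4 of the six-membered ring carries a nitrogen, and that nitrogen bears a methyl group and an acetyl group. C4 is double-bonded to C5, which holds one hydrogen, and singly bonded to the methylene C3, whose other ring neighbour is S6. S6 carries a second oxygen by a double bond and is joined to O7 within the ring. O7 is tied to the other methylene, C1, which closes the ring at C5.

The reaction as drawn is `CC(=O)N(C)[C:4]1=[CH:5][CH2:1][O:7][S@:6](=O)[CH2:3]1>>CC(=O)N(C)[C:4]([CH:5]=[CH2:1])=[CH2:3].O=[S:6]=[O:7]`.

As drawn, from left to right, this step is a retro-hetero-Diels-Alder loss of sulfur dioxide from a sultine to a diene.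

C3-S6 breaks and C1-O7 breaks. C3-C4 rises to a double bond, C5-C1 rises to a double bond, and C4-C5 drops to a single bond. O7-S6 rises to a double bond in the departing sulfur dioxide. One molecule goes in and two come out.

How high is the saddle point between these structures, and which number deserves the name of the barrier? From where is the climb counted? What do other levels make of the same geometries? Where does the step end?

A convention comes first: barriers are counted from the reactant at its lowest located minimum; unless something else is named they are given in electronic energy, in the gas phase, at ωB97M-V/def2-TZVP//B3LYP-D3(BJ)/def2-SVP. The path computed for this step runs through the exo saddle point. For this saddle point the calculation finds a 23.5 kcal/mol barrier in electronic energy above the reactant at its lowest located minimum at ωB97M-V/def2-TZVP//B3LYP-D3(BJ)/def2-SVP in the gas phase.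

From where, then, does the count begin? A single molecule enters, so the count starts from that molecule. The path itself offers a second starting point, and from it comes a 23.5 kcal/mol barrier in electronic energy above the minimum at the reactant end of the path at ωB97M-V/def2-TZVP//B3LYP-D3(BJ)/def2-SVP in the gas phase.

What becomes of the number when the geometries stay and the level changes? On the geometries optimised at B3LYP-D3(BJ)/def2-SVP, the saddle point's and those of the minima on both sides, the barrier in electronic energy above the reactant at its lowest located minimum in the gas phase comes to 19.0 kcal/mol at B3LYP-D3(BJ)/def2-SVP, 18.3 kcal/mol at B3LYP-D3(BJ)/6-31G(d), 24.0 kcal/mol at M06-2X/def2-TZVP, 26.8 kcal/mol at ωB97X-D/def2-SVP and 23.5 kcal/mol at ωB97M-V/def2-TZVP.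

Each of these levels can now be set beside the one used for the geometries. Taking the first of them, in electronic energy in the gas phase, the change from B3LYP-D3(BJ)/def2-SVP to B3LYP-D3(BJ)/6-31G(d)//B3LYP-D3(BJ)/def2-SVP moves the barrier, counted from the reactant at its lowest located minimum, by 0.7 kcal/mol, which counts as about the same. Next, in electronic energy in the gas phase, the change from B3LYP-D3(BJ)/def2-SVP to M06-2X/def2-TZVP//B3LYP-D3(BJ)/def2-SVP raises the barrier, counted from the reactant at its lowest located minimum, by 5.0 kcal/mol. For the third, in electronic energy in the gas phase, the change from B3LYP-D3(BJ)/def2-SVP to ωB97X-D/def2-SVP//B3LYP-D3(BJ)/def2-SVP raises the barrier, counted from the reactant at its lowest located minimum, by 7.8 kcal/mol.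

Where does the step lead, once the diene and sulfur dioxide stand apart?

The step shows a 3.7 kcal/mol reaction energy in electronic energy between the minima at the two ends of the path at B3LYP-D3(BJ)/def2-SVP in the gas phase. The path closes with a 1.0 kcal/mol reaction energy in electronic energy between the minima at the two ends of the path at ωB97M-V/def2-TZVP//B3LYP-D3(BJ)/def2-SVP in the gas phase.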